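Which groups sit on the reacting atoms? The reaction as drawn is `CS/[CH:6]=[CH:5]/[C:4](C)=[CH2:7].NC(=O)[CH:9]=[CH2:8]>>CS[C@@H:6]1[CH:5]=[C:4](C)[CH2:7][CH2:8][C@H:9]1C(N)=O`. In the first molecule C6 carries the methylthio group, C4 carries a methyl group, and C7 is a methylene end. In the second molecule C9 carries the carbamoyl group, and C8 is a methylene end. C7-C8 forms and C6-C9 forms, which closes a six-membered ring. C4-C5 rises to a double bond; C7-C4 drops to a single bond; C5-C6 drops to a single bond; C8-C9 drops to a single bond.

As drawn, from left to right, this step is a Diels-Alder reaction.

What might one expect from these structures? The forecaster reasoned that the methylthio group would raise the diene's highest occupied orbital. It thought that the amide would make C8 the most electrophilic site. The forecaster expected the methyl group on C4 to add a little further electron release. These effects should lower the barrier relative to an unactivated diene and a simple alkene. The forecaster reasoned that two pi bonds would become two sigma bonds in a six-membered ring, and it expected an exothermic reaction.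

How high is the barrier? Unless something else is named, barriers are counted from the separated molecules and given in electronic energy, in the gas phase, at ωB97M-V/def2-TZVP//B3LYP-D3(BJ)/def2-SVP. The exo transition state shows a 14.8 kcal/mol barrier at ωB97M-V/def2-TZVP//B3LYP-D3(BJ)/def2-SVP in the gas phase, in electronic energy, above the separated molecules. The blind forecast of 21.0 kcal/mol for the barrier in electronic energy above the separated molecules at ωB97M-V/def2-TZVP//B3LYP-D3(BJ)/def2-SVP in the gas phase lies 6.2 kcal/mol over the calculated value.

What happens to that number as the kind of energy changes? The first correction brings a 16.4 kcal/mol barrier at ωB97M-V/def2-TZVP//B3LYP-D3(BJ)/def2-SVP in the gas phase, in electronic energy with zero-point energy, above the separated molecules. Then comes a 15.7 kcal/mol barrier at ωB97M-V/def2-TZVP//B3LYP-D3(BJ)/def2-SVP in the gas phase, in enthalpy, above the separated molecules. The next entry is a 29.8 kcal/mol barrier at ωB97M-V/def2-TZVP//B3LYP-D3(BJ)/def2-SVP in the gas phase, in free energy (harmonic, 1 atm), above the separated molecules. A separate treatment of the low modes yields a 30.3 kcal/mol barrier at ωB97M-V/def2-TZVP//B3LYP-D3(BJ)/def2-SVP in the gas phase, in free energy (low modes after Grimme, 1 atm), above the separated molecules.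

A free energy for dissolved molecules refers to a standard state: each species held at a concentration of a mole per litre, in place of a gas at a pressure of an atmosphere. On that footing the calculation has a 27.9 kcal/mol barrier at ωB97M-V/def2-TZVP//B3LYP-D3(BJ)/def2-SVP in the gas phase, in free energy (harmonic, 1 M), above the separated molecules. With the low modes treated separately, the figure is a 28.4 kcal/mol barrier at ωB97M-V/def2-TZVP//B3LYP-D3(BJ)/def2-SVP in the gas phase, in free energy (low modes after Grimme, 1 M), above the separated molecules.

What do other levels give on the same geometries? The barrier in electronic energy above the separated molecules in the gas phase, always with the saddle point and the minima on both sides as optimised at B3LYP-D3(BJ)/def2-SVP, comes to 6.7 kcal/mol at B3LYP-D3(BJ)/def2-SVP, 6.4 kcal/mol at B3LYP-D3(BJ)/6-31G(d), 11.6 kcal/mol at M06-2X/6-311+G(d,p) and 14.8 kcal/mol at ωB97M-V/def2-TZVP. Going from B3LYP-D3(BJ)/def2-SVP to M06-2X/6-311+G(d,p)//B3LYP-D3(BJ)/def2-SVP, in electronic energy in the gas phase, raises the barrier, counted from the separated molecules, by 4.9 kcal/mol. Going from B3LYP-D3(BJ)/def2-SVP to B3LYP-D3(BJ)/6-31G(d)//B3LYP-D3(BJ)/def2-SVP, in electronic energy in the gas phase, moves the barrier, counted from the separated molecules, by 0.3 kcal/mol: the two values count as about the same.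

What does a surrounding medium do? Two media remain, each with two continuum models. On the first medium, going from the gas phase to a conductor-like polarizable continuum model of toluene at B3LYP-D3(BJ)/def2-SVP, in electronic energy, raises the barrier, counted from the separated molecules, by 1.6 kcal/mol, and going from the gas phase to the SMD (solvation model based on density) continuum model of toluene at B3LYP-D3(BJ)/def2-SVP, in electronic energy, raises the barrier, counted from the separated molecules, by 1.4 kcal/mol. On the second medium, going from the gas phase to a conductor-like polarizable continuum model of acetonitrile at B3LYP-D3(BJ)/def2-SVP, in electronic energy, raises the barrier, counted from the separated molecules, by 2.9 kcal/mol, and going from the gas phase to the SMD (solvation model based on density) continuum model of acetonitrile at B3LYP-D3(BJ)/def2-SVP, in electronic energy, raises the barrier, counted from the separated molecules, by 2.6 kcal/mol.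

Where does the step lead? The step has a reaction energy of -47.4 kcal/mol at ωB97M-V/def2-TZVP//B3LYP-D3(BJ)/def2-SVP in the gas phase, in electronic energy, between the separate, relaxed molecules of the two sides. The blind forecast of -36.0 kcal/mol for the reaction energy in electronic energy between the separate, relaxed molecules of the two sides at ωB97M-V/def2-TZVP//B3LYP-D3(BJ)/def2-SVP in the gas phase lies 11.4 kcal/mol over the calculated value. The path has a reaction energy of -37.7 kcal/mol at ωB97M-V/def2-TZVP//B3LYP-D3(BJ)/def2-SVP in the gas phase, in electronic energy, between the minima at the two ends of the path. The geometry's own level gives a reaction energy of -34.5 kcal/mol at B3LYP-D3(BJ)/def2-SVP in the gas phase, in electronic energy, between the minima at the two ends of the path.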